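A: Look at the groups in `C[Si](C)(C)[C:5]1=[CH:9][CH:7]=[CH:1][C@@H:6]1[SiH3:3]>>C[Si](C)(C)[C@@:5]1([SiH3:3])[CH:9]=[CH:7][CH:1]=[CH:6]1`: on the left, Si3, a silyl group with three hydrogens, sits on C6, the one saturated ring carbon, and C6 also carries a single hydrogen.

B: And next to it?

A: On one side stands C5, a ring carbon bearing a trimethylsilyl group and double-bonded to C9. On the other side stands C1, double-bonded to C7, and C7 is joined to C9 by a single bond, so the five-membered ring holds two double bonds.

B: What is different on the right?

A: Si3 now stands on C5, so C5 bears both silicon groups and has become the saturated ring carbon. C6 keeps its hydrogen and has lost the silyl group.

B: So the silyl group passes to the neighbouring ring carbon, and the trimethylsilyl group stays on C5 throughout?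

A: Yes, as drawn. Si3-C6 breaks and Si3-C5 forms in the same step.

B: What happens to the double bonds of the ring?

A: Both of them relocate. C5-C9 drops to a single bond, and so does C7-C1. C9-C7 rises to a double bond, and so does C6-C1. The product is again a five-membered ring with two double bonds, now with C5 as its saturated carbon.

B: How high is the saddle point for this passage of silicon from one carbon to the next?

A: Energies are electronic, at B3LYP-D3(BJ)/def2-SVP; the barrier is counted from the minimum at the reactant end of the path; each number in a solvent rests on single points at the gas-phase geometries and is set against the gas phase; 0.5 kcal/mol or less counts as about the same.

B: Si3 starts on C6 and ends on C5, and those two ring atoms are bonded to each other on both sides of the arrow.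

A: The calculation finds a barrier of 12.5 kcal/mol in the gas phase.

B: Each side of the arrow has one five-membered ring, and its carbons stay joined in the same sequence.

A: For acetonitrile, the conductor-like model lowers the barrier by 0.2 kcal/mol; SMD lowers it by 0.1 kcal/mol: both count as about the same as in the gas phase.

A: For toluene, the conductor-like model lowers the barrier by 0.1 kcal/mol; SMD leaves it unchanged to the tenth of a kcal/mol: both count as about the same as in the gas phase.

A: Acetonitrile and toluene leave the barrier about where the other does, 0.1 kcal/mol apart, both in the conductor-like model.

A: Charges are IAO charges.

B: The labelled atoms are Si3 of the silyl group and the five ring carbons C5, C6, C1, C7 and C9; at them Si3-C5 forms, Si3-C6 breaks, C6-C1 and C9-C7 rise to double bonds, and C5-C9 and C7-C1 drop to single bonds.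

A: Signs aside, the labelled atoms bear about as much charge at the transition state as at the reactant end of the path.

A: In every 100 steps computed alike whose labelled atoms bear about as much charge, signs aside, at the transition state, acetonitrile in the conductor-like model lowers the barrier in 51, raises it in 16 and leaves it about the same in 33: this step belongs to the 33 with about the same barrier; in SMD acetonitrile leaves this step's barrier about the same.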